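`N[C@H:6]1[CH:4]=[CH:5][CH2:1]1`

Let us start with the bonds that have to be made and broken among C6, C4, C5 and C1, and you read them off the reaction as drawn: `N[C@H:6]1[CH:4]=[CH:5][CH2:1]1>>N/[CH:6]=[CH:4]/[CH:5]=[CH2:1]`. As drawn, from left to right, this step is an electrocyclic ring opening of a cyclobutene.

What do you see on the left? A four-membered carbon ring with one double bond in it, and an amino group on one of the ring carbons. And on the right? An open chain of four carbons with two double bonds, and the same amino group on one end of that chain.

Now take the labels in turn. Walk around the ring: C6 is joined to C4, C4 is doubly bonded to C5, C5 is joined to C1, and C1 closes back onto C6. Which bond breaks? C6-C1 breaks, and it is the one link between these four carbons that goes altogether. Does a bond form between atoms that were apart? No, the other three links stay and change their order. C6-C4 rises to a double bond. C5-C1 rises to a double bond. C4-C5 drops to a single bond. So the chain on the right runs C6, C4, C5, C1, with C6 and C1 as its two ends.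

What sits on those four atoms? C6 carries the amino group and one hydrogen, and in the reactant it is drawn as a stereocentre. C1 is a methylene end, with two hydrogens and no other group. C4 and C5 carry one hydrogen each. So the two carbons of the breaking bond differ: C6 bears nitrogen, and C1 bears hydrogens alone. The amino group stays on C6 from left to right. On the right, the double bond C6-C4 is drawn with the amino group and C5 on opposite sides.

Now you have the whole step in view. From the saddle point, the calculation followed the path down to both ends, to the ring on one side and to the open chain on the other. Where along that path does the saddle point lie, and where does that place this step among its like? Keep the structures before you: the amino group on C6, the methylene end at C1, and C6-C1 between them.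

A bond's progress is the share made of its change in Wiberg bond order from end to end of the path; the energies, electronic, in the gas phase, at B3LYP-D3(BJ)/def2-SVP, count from the minimum at the reactant end of the path. 20.9 kcal/mol is the barrier, -16.9 kcal/mol the reaction energy. The saddle point has C6-C1 at 2.13 Å (bond order 0.54). At the saddle point the breaking bond has come 47% of its way; its class, 210 steps computed alike, has a median of 45%, with eight of ten from 41% to 49%: this step lies inside that span. Cut in two at their median reaction energy, -9.5 kcal/mol, these steps part so: the more downhill half has its saddle points at a median of 46%, the other half at 43%: 3 points apart, the more downhill half the further along, but step by step no tie bears it out (a correlation of +0.08 between reaction energy and progress): in this class the two halves do not part clearly; this step is of the more downhill half. Three classes computed alike, in the order of their median reaction energies, each with that median and with the median of how far the bonds have come at its saddle points: a 1,3-dipolar cycloaddition of a diazo compound to an alkyne, 233 steps: -44.0 kcal/mol, 27%; a transfer of two hydrogens from formic acid to a carbonyl group, drawn as one step, 66 steps: -17.7 kcal/mol, 42%; this step's class, 210 steps: -9.5 kcal/mol, 45%. On a next step of this step's class allow for 4 points to either side of the class's median: eight of ten or more of its steps lie within that.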